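`Fc1c(F)c(F)c([N:5]=[N+:1]=[N-:9])c(F)c1F.C[C:2](C)=[CH2:6]`

N5 of the azide `[N-:9]=[N+:1]=[N:5]c1c(F)c(F)c(F)c(F)c1F` carries a pentafluorophenyl group, and the chain runs from N5 through N1 to the terminal N9; as drawn, N1 bears a positive and N9 a negative formal charge. In the alkene `[CH2:6]=[C:2](C)C`, C2 carries two methyl groups, while C6 is a methylene end. Two bonds form, N5-C2 and N9-C6: the nitrogen with the aryl group meets the carbon with the two methyl groups, and the terminal nitrogen meets the methylene end. N5-N1 drops to a single bond, and C2-C6 drops to a single bond. The product `C[C:2]1(C)[CH2:6][N:9]=[N:1][N:5]1c1c(F)c(F)c(F)c(F)c1F` is a five-membered ring of C2, N5, N1, N9 and C6, drawn with no formal charges, with the aryl group on N5 and both methyl groups on C2. At the saddle point the reacting atoms form a ring of five atoms. That saddle point and the minima on both sides were optimised at B3LYP-D3(BJ)/def2-SVP in gas phase, and every other level here is a single point on those structures. How high is the barrier at the level of the geometries, and what reaction energy comes with it? What do the two numbers come to when the dispersion term is left out, and what when the basis set is changed? Unless something else is named, an energy here is an electronic energy at B3LYP-D3(BJ)/def2-SVP in the gas phase, and a barrier is counted from the separated molecules. The addition of the azide to the alkene has a 10.6 kcal/mol barrier in electronic energy above the separated molecules at B3LYP-D3(BJ)/def2-SVP in the gas phase. The step comes with a reaction energy of -28.1 kcal/mol in electronic energy between the separate, relaxed molecules of the two sides at B3LYP-D3(BJ)/def2-SVP in the gas phase. The next level leaves the dispersion term out. The calculation puts the addition at an 18.6 kcal/mol barrier in electronic energy above the separated molecules at B3LYP/def2-SVP//B3LYP-D3(BJ)/def2-SVP in the gas phase. For the step as a whole it returns a reaction energy of -19.2 kcal/mol in electronic energy between the separate, relaxed molecules of the two sides at B3LYP/def2-SVP//B3LYP-D3(BJ)/def2-SVP in the gas phase. At B3LYP-D3(BJ)/def2-SVP, in electronic energy, the D3(BJ) dispersion term lowers the barrier, counted from the separated molecules, by 8.0 kcal/mol. The remaining level keeps the dispersion term and changes the basis set. The addition now has an 8.5 kcal/mol barrier in electronic energy above the separated molecules at B3LYP-D3(BJ)/6-31G(d)//B3LYP-D3(BJ)/def2-SVP in the gas phase. The step as a whole carries a reaction energy of -30.4 kcal/mol in electronic energy between the separate, relaxed molecules of the two sides at B3LYP-D3(BJ)/6-31G(d)//B3LYP-D3(BJ)/def2-SVP in the gas phase. Going from B3LYP-D3(BJ)/def2-SVP to B3LYP-D3(BJ)/6-31G(d)//B3LYP-D3(BJ)/def2-SVP, in electronic energy in the gas phase, lowers the barrier, counted from the separated molecules, by 2.0 kcal/mol.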